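The bonds to sort out in `C/[CH:2]=[CH:1]/[CH-:5][N+:6]#[C:8]c1ccoc1>>C[C@H:2]1[CH:1]=[CH:5][N:6]=[C:8]1c1ccoc1` are these: C8-C2 forms, C1-C2 drops to a single bond, and C5-C1 rises to a double bond. As drawn, from left to right, this step is a 1,5-electrocyclisation of a C-vinyl nitrile ylide. The product holds a five-membered ring with one nitrogen in it. C2, at one end of the new bond, carries a methyl group and a hydrogen; C8, at the other end, carries the furan ring. On the left the formal minus charge stands on C5 and the formal plus charge on N6, and the right-hand side has neither. The nitrogen's triple bond is drawn as a double bond on the right.

For anyone who wants this ring, the open questions are plain. How far apart are C8 and C2 at the top of the barrier? How much of the new bond exists at that point, and what has happened in the chain of atoms between them? Does charge move at either end of the new bond? What does the climb cost, and where does the step end?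

The optimised saddle point has C8-C2 at 2.42 Å at the transition state, and the finished ring has C8-C2 at 1.52 Å at the product end of the path. To judge how far each bond has got, a yardstick is needed: the bond orders are of Wiberg's kind, in the IAO basis and the charges are IAO charges, at B3LYP-D3(BJ)/def2-SVP. On that scale the saddle point shows a C8-C2 bond order of 0.32 at the transition state, and C8-C2 has covered 26% of the way to its product bond order. Along the chain, the same structure has a C5-C1 bond order of 1.36, a C1-C2 bond order of 1.53 and a C5-N6 bond order of 1.41. This is an early transition state, and along the path the bonds change in one stage.

Now the charges at the two ends of the new bond. For the end bearing the furan ring, the calculation has C8 with a charge of -0.07 e at the reactant end of the path and C8 with a charge of 0.00 e at the transition state. The end bearing the methyl group shows C2 with a charge of -0.13 e at the reactant end of the path and C2 with a charge of -0.14 e at the transition state.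

That leaves the cost. For the energies, what follows is free energy (harmonic, 1 atm) at ωB97M-V/def2-TZVP on geometries from B3LYP-D3(BJ)/def2-SVP in the gas phase, with each barrier counted from the minimum at the reactant end of the path, wherever nothing else is named. Getting over the top takes a barrier of 10.0 kcal/mol above the minimum at the reactant end of the path, in free energy (harmonic, 1 atm) at ωB97M-V/def2-TZVP//B3LYP-D3(BJ)/def2-SVP in the gas phase. The step ends with a reaction energy that comes to -43.6 kcal/mol between the minima at the two ends of the path, in free energy (harmonic, 1 atm) at ωB97M-V/def2-TZVP//B3LYP-D3(BJ)/def2-SVP in the gas phase.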